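`N/[N:2]=[C:9](\N)[C:3](=[O:6])[NH2:11]>>N[N:2]([C:9](N)=[C:3]=[O:6])[NH2:11]` is the first reaction of this case, and `C[N:12]1C[C@H]([CH3:10])[C:7]1=O>>C[NH:12]C[C@H]1[C:7](=O)[CH2:10]1` is the second. By what gap do the barriers of the amino-group shift from a carbonyl carbon to a hydrazone nitrogen and of the lactam contraction that carries a hydrogen from carbon to nitrogen stand apart in electronic energy, and by what amount does that gap move on the way to the free energy?

The reactant of the first reaction, `N/[N:2]=[C:9](\N)[C:3](=[O:6])[NH2:11]`, is an open chain. At its centre stands C9, which is drawn with a double bond to the nitrogen N2, a single bond to an amino group and a single bond to the carbonyl carbon C3. N2 bears an amino group of its own: a hydrazone unit. C3 is the carbon of a primary amide, doubly bonded to O6 and singly bonded to the amino nitrogen N11. The molecule holds three amino groups, and every hydrogen in it sits on nitrogen.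

What changes is the place of one amino group. C3-N11 breaks and N11-N2 forms, with N11 keeping both of its hydrogens in the drawing. C9-N2 drops to a single bond, and C3-C9 rises to a double bond. O6 is drawn doubly bonded to C3 on either side of the arrow. The product `N[N:2]([C:9](N)=[C:3]=[O:6])[NH2:11]` has a nitrogen N2 with three single bonds, to C9 and to two amino groups, and a ketene unit in which C9, C3 and O6 stand in a row of two cumulated double bonds. At the transition state four of the five named atoms, N2, C9, C3 and N11, form a ring, and O6 lies outside it.

The reactant of the second reaction, `C[N:12]1C[C@H]([CH3:10])[C:7]1=O`, is a lactam with a ring of four atoms. The ring consists of the carbonyl carbon C7, the nitrogen N12, a methylene group and a stereocentre. N12 bears a methyl group. The stereocentre, which is the neighbour of C7, bears the methyl group C10, and H10 is one of the three hydrogens on C10. Every hydrogen of this molecule sits on carbon.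

Four bonds change as drawn. N12-C7 breaks and the lactam ring opens; C10-C7 forms. The new ring is a cyclopropanone, three carbon atoms with the carbonyl group among them. C10-H10 breaks and N12-H10 forms: the hydrogen leaves the methyl carbon and ends on the nitrogen. The product `C[NH:12]C[C@H]1[C:7](=O)[CH2:10]1` is a secondary amine whose nitrogen bears a methyl group, H10 and a methylene link to the new ring. At the transition state the reacting atoms C7, C10, H10 and N12 form a ring of four.

Read side by side, the two drawings share several features. Each product is an isomer of its reactant. In each the bond between an amide's carbonyl carbon and its nitrogen breaks, and in each the carbonyl carbon turns to carbon in its place: a double bond to the adjacent carbon in the ketene, a single bond to the former methyl carbon in the cyclopropanone. Each passes a ring of four atoms at the transition state. They part in much else. The open chain has nitrogen at four positions; the lactam has one nitrogen. The first moves a whole amino group between heavy atoms, with one bond formed and one broken; the second moves a single hydrogen and reshapes a ring, with two bonds formed and two broken. The first ends in a cumulated system; the second trades one ring for another and keeps a stereocentre throughout. Going by the bonds named above, one or more of the bonds that form or break in the second reaction end at a hydrogen atom, in the first reaction none does; both start from one molecule and end as one.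

Each barrier is counted from the minimum at the reactant end of the path; all stand at ωB97M-V/def2-TZVP on geometries from B3LYP-D3(BJ)/def2-SVP in the gas phase. Temperature 298.15 K; zero-point and thermal terms from a frequency calculation at B3LYP-D3(BJ)/def2-SVP. For the first reaction, in kcal/mol: 91.8 in electronic energy, 89.5 with zero-point energy, 89.3 as an enthalpy, 89.7 as a free energy (harmonic, 1 atm), 89.6 as a free energy (low modes after Grimme, 1 M). The second reaction's barrier in kcal/mol: electronic energy 88.9; with zero-point energy 85.4; enthalpy 85.1; free energy (harmonic, 1 atm) 86.1; free energy (low modes after Grimme, 1 M) 86.0. Moving the standard state from 1 atm to 1 M leaves both free-energy barriers as they are: in each reaction one species goes in and one saddle point comes out. The low modes' treatment after Grimme moves the first reaction's barrier by about 0.0 and the second's by about -0.1 kcal/mol in the last step, apart from the standard state.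

With the amino-group shift set beside the lactam contraction, the first reaction's barrier less the second's is +2.9 kcal/mol in electronic energy and +3.6 kcal/mol in free energy (low modes after Grimme, 1 M): the gap moves by no more than 1.0 kcal/mol. The open chain holds its hydrogens on three amino groups and the lactam holds its own on carbon; in the calculation adding zero-point energy moves the second reaction's barrier by -3.5 and the first reaction's by -2.3 kcal/mol: the second reaction's step is the lower by 1.2 kcal/mol. Counted off the drawings, the three amino groups of the open-chain reactant hold six bonds to hydrogen, and the lactam's two methyl groups, its methylene group and its ring methine hold nine; above 2,500 cm-1 the first reaction has six modes in the reactant and six at the saddle point, the second nine and eight; in both the first count equals the number of bonds to hydrogen atoms; in the second reaction one bond to hydrogen breaks, C10-H10, and one such mode is missing at the saddle point; in the first reaction none breaks and none is missing. In the lactam C10-H10 breaks and N12-H10 forms; of the two zero-point steps the modes above 2,500 cm-1 give -0.5 in the first reaction and -4.3 kcal/mol in the second, 3.8 kcal/mol apart, the lower in the second reaction; all other modes together give -1.8 in the first and +0.8 kcal/mol in the second. Amino-group shift and hydrogen-carrying contraction make a pair in which, as in 79 of 100 pairs of this kind, the reaction with a hydrogen among the atoms whose bonds form or break has the lower zero-point step. The modes above 2,500 cm-1 are the stretches of the bonds to hydrogen; in the second reaction the hydrogen whose bond breaks has no such stretch at the saddle point, and that stretch's zero-point energy comes off the barrier. For the amino-group shift from carbonyl carbon to nitrogen, among the 2,894 reactions from one molecule with no hydrogen among the atoms whose bonds form or break, whose changing bonds close a ring of four, the zero-point step has a median of -1.9 and its first and last tenth at -3.3 and -0.8 kcal/mol: the first reaction's, -2.3 kcal/mol, lies between these two tenths. In the lactam's contraction, where H10 goes from C10 to N12, the second reaction's zero-point step, -3.5 kcal/mol, lies between the first and the last tenth of the 624 reactions from one molecule, where a hydrogen goes from carbon to nitrogen: median -3.9, first and last tenth -4.9 and -3.1 kcal/mol.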